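Student: When `C/N=C\N` meets `C=C=O`, which bonds change, in what sequence, and how high is the climb to `C=C(N)O/C=N\C`?

Start with what stands on the reacting atoms. In `C/N=[CH:8]\[NH2:6]` the amino nitrogen N6 is bonded to C8, a carbon that carries one hydrogen and a double bond to a nitrogen bearing a methyl group. In `C=[C:5]=[O:9]` the central carbon C5 has a double bond to a methylene end on one side and a double bond to O9 on the other. In the product, N6 sits on C5 as an amino group, and O9 links C5 to C8. Read as a list of events: C5-N6 forms, C8-O9 forms, N6-C8 breaks, and C5-O9 drops to a single bond. The four reacting atoms C5, N6, C8 and O9 close a ring of four atoms at the transition state.

What would one expect with only these drawings at hand? The forecaster reasoned that C5 should be the site of attack by the lone pair on N6. It thought that O9 would become able to take up C8 only once nitrogen had begun to add, so the addition was expected to come ahead of the migration. The forecaster pictured a path in two stages within one saddle, an addition stage that would be succeeded by the shift of C8 from nitrogen to oxygen. The forecaster judged that the saddle point would lie midway in overall progress. For the height of the climb, the forecaster argued that the addition should be easy and that the two nitrogens on C8 would help the migration, so it guessed a barrier that would not be demanding.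

Now walk along the computed path. Two conventions are needed: by bond order is meant the Wiberg bond order in the IAO basis, and what follows is electronic energy at B3LYP-D3(BJ)/def2-SVP in the gas phase wherever nothing else is named, with each barrier counted from the complex of the two partners.

The place to stop is the top, where all three bonds that form or break can be inspected at once: 57% into the stretch of the path in which the bonds change, the electronic energy at B3LYP-D3(BJ)/def2-SVP in the gas phase stands at 38.1 kcal/mol above the complex of the two partners; C5-N6 is 1.49 Å long (bond order 0.89), C8-O9 is 1.92 Å long (0.36), N6-C8 is 1.78 Å long (0.56). The transition state comes at 57% of the stretch of the path in which the bonds change. On its position, the blind forecast that the transition state would be central holds: judged by how far the bond changes have come, the transition state is central.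

How do the three bonds compare in timing? C5-N6 reaches half of its change at 32% of the stretch of the path in which the bonds change, and N6-C8 reaches half of its change at 57% of that stretch. The bond to oxygen has its own mark: C8-O9 reaches half of its change at 65% of that stretch. As for the sequence, the blind forecast that C5-N6 would change before C8-O9 along the path holds: along the path C8-O9 lags behind C5-N6. Whether this spread divides the path is a separate matter: the forecast that the path would run in two stages does not hold: the path runs in one stage.

Next look at the product end, at what remains of the old link between nitrogen and C8 and at the new link to oxygen: 98% into the stretch of the path in which the bonds change, the electronic energy at B3LYP-D3(BJ)/def2-SVP in the gas phase stands at 6.4 kcal/mol above the complex of the two partners; C5-N6 is 1.40 Å long (bond order 1.08), C8-O9 is 1.43 Å long (0.90), N6-C8 is 2.36 Å long (0.04).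

That leaves the height. The top of this path corresponds to a 38.1 kcal/mol barrier in electronic energy above the complex of the two partners at B3LYP-D3(BJ)/def2-SVP in the gas phase. A second functional on the same geometries yields a 40.7 kcal/mol barrier in electronic energy above the complex of the two partners at ωB97M-V/def2-TZVP//B3LYP-D3(BJ)/def2-SVP in the gas phase. The blind forecast of 18.0 kcal/mol for the barrier in electronic energy above the complex of the two partners at B3LYP-D3(BJ)/def2-SVP in the gas phase lies 20.1 kcal/mol under the calculated value.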